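`Br[c:5]1o[cH:7][cH:6][cH:3]1.O=C/[CH:1]=[CH:4]/C(F)(F)F`

I start with the bonds. Two new bonds have to form: C5-C1 forms, and C7-C4 forms. Nothing is broken outright. The two molecules are `Br[c:5]1o[cH:7][cH:6][cH:3]1` and `O=C/[CH:1]=[CH:4]/C(F)(F)F`. I read the labels off them. C5 carries the bromine and is bonded to the ring oxygen. C7 is the other carbon next to that oxygen. C3 and C6 lie between them, on the carbon side of the five-membered ring. In the second molecule C1 bears the aldehyde group and C4 bears the trifluoromethyl group.

Now the double bonds. C5-C3 drops to a single bond. C6-C7 drops to a single bond. C1-C4 drops to a single bond. C3-C6 rises to a double bond. I check this against the product, `O=C[C@H:1]1[C@@:5]2(Br)O[C@H:7]([CH:6]=[CH:3]2)[C@@H:4]1C(F)(F)F`. The oxygen now bridges C5 and C7. Good, the drawing is in order.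

At the saddle point the reacting atoms form a ring of six atoms, C1, C4, C7, C6, C3 and C5. Its shape is exo, with the aldehyde carbonyl group s-cis to the reacting C1-C4 double bond. The geometry was optimised at B3LYP-D3(BJ)/def2-SVP in the gas phase. The other levels are single points on the optimised structures.

How high is the barrier? Before any energy I fix the convention: energies are given in electronic energy at B3LYP-D3(BJ)/def2-SVP in the gas phase, unless something else is named, and a barrier is counted from the separated molecules. For the climb to the saddle point I get a barrier in electronic energy above the separated molecules at B3LYP-D3(BJ)/def2-SVP in the gas phase that comes to 10.2 kcal/mol. For the whole step I note a reaction energy of -13.7 kcal/mol in electronic energy between the separate, relaxed molecules of the two sides at B3LYP-D3(BJ)/def2-SVP in the gas phase.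

What does the number become at another level? I take the names in order. I keep the dispersion term and change the basis set. That yields a barrier in electronic energy above the separated molecules at B3LYP-D3(BJ)/6-31G(d)//B3LYP-D3(BJ)/def2-SVP in the gas phase that comes to 9.9 kcal/mol. As for the shift, set against B3LYP-D3(BJ)/def2-SVP, B3LYP-D3(BJ)/6-31G(d)//B3LYP-D3(BJ)/def2-SVP moves the barrier, counted from the separated molecules, by 0.3 kcal/mol, which counts as about the same, both in electronic energy in the gas phase. The step itself comes with a reaction energy of -15.1 kcal/mol in electronic energy between the separate, relaxed molecules of the two sides at B3LYP-D3(BJ)/6-31G(d)//B3LYP-D3(BJ)/def2-SVP in the gas phase.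

Next I take the level with that basis set and with the dispersion term left out. The single points lead to a barrier in electronic energy above the separated molecules at B3LYP/6-31G(d)//B3LYP-D3(BJ)/def2-SVP in the gas phase that comes to 20.3 kcal/mol. Set against B3LYP-D3(BJ)/def2-SVP, B3LYP/6-31G(d)//B3LYP-D3(BJ)/def2-SVP raises the barrier, counted from the separated molecules, by 10.1 kcal/mol, both in electronic energy in the gas phase. Beside it stands a reaction energy of -4.7 kcal/mol in electronic energy between the separate, relaxed molecules of the two sides at B3LYP/6-31G(d)//B3LYP-D3(BJ)/def2-SVP in the gas phase.

One level remains. Here I find a barrier in electronic energy above the separated molecules at ωB97X-D/def2-TZVP//B3LYP-D3(BJ)/def2-SVP in the gas phase that comes to 18.3 kcal/mol. With it goes a reaction energy of -13.0 kcal/mol in electronic energy between the separate, relaxed molecules of the two sides at ωB97X-D/def2-TZVP//B3LYP-D3(BJ)/def2-SVP in the gas phase. For the shift, set against B3LYP-D3(BJ)/def2-SVP, ωB97X-D/def2-TZVP//B3LYP-D3(BJ)/def2-SVP raises the barrier, counted from the separated molecules, by 8.1 kcal/mol, both in electronic energy in the gas phase.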